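`C1CO[B:4]([CH3:2])O1.C1CC1[C:9](=[O:3])[OH:1]`

Start with what sits on the boron. B4 carries the methyl carbon C2 and two oxygens of a five-membered ring, and nothing else stands on it. The other molecule is an acid: C9 bears a cyclopropyl ring, the doubly bonded O3 and the hydroxyl oxygen O1, and H1 sits on O1. As drawn, the step is `C1CO[B:4]([CH3:2])O1.C1CC1[C:9](=[O:3])[OH:1]>>[CH4:2].C1CO[B:4]([O:3][C:9](C2CC2)=[O:1])O1`. The step drawn here, read from left to right, is a protonolysis of a carbon-boron bond by a carboxylic acid through a six-membered ring. The drawing demands four changes: B4-O3 and C2-H1 form, while B4-C2 and H1-O1 break.

What should a reader make of these groups? The forecaster reasoned that a methyl carbon would be the worst kind of leaving carbon. It argued that C2 would have no way to carry negative charge, so the proton should reach C2 while B4-C2 was still largely intact. The forecaster judged that breaking a strong bond to a methyl carbon with a weak acid should be costly, and it guessed a figure for that cost. O3 should bind B4 and H1 should begin to move onto C2, with B4-C2 stretching only once C2 was partly protonated. The forecaster concluded that C2-H1 would form ahead of the break in B4-C2. It expected two stages along the path, coordination with proton transfer and then bond cleavage. The saddle should lie near the middle of the path, since the changing bonds should all be partway while C2 is shared.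

All of that waits for the path. The setting, unless another is named: electronic energy, B3LYP-D3(BJ)/def2-SVP, the gas phase, with a barrier measured from the complex of the two partners. The bond orders are of Wiberg's kind, in the IAO basis and the charges are IAO charges.

How far apart are O3 and B4, and where does H1 stand? Once 1% of the stretch of the path in which the bonds change lies behind, the electronic energy at B3LYP-D3(BJ)/def2-SVP in the gas phase has come to 14.3 kcal/mol above the complex of the two partners; B4-O3 measures 2.05 Å (bond order 0.25), C2-H1 measures 2.17 Å (0.02), B4-C2 measures 1.59 Å (0.96), H1-O1 measures 0.98 Å (0.80).

Where does the transition state lie? 67% of the stretch of the path in which the bonds change lies before the transition state. The blind forecast that the transition state would be central holds: judged by how far the bond changes have come at the transition state, 51% on average (under 40% early, over 60% late), the transition state is central; the per cent of the stretch says where it lies on the way, which is another measure.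

How high does that saddle stand? The calculation returns a 35.2 kcal/mol barrier in electronic energy above the complex of the two partners at ωB97M-V/def2-TZVP//B3LYP-D3(BJ)/def2-SVP in the gas phase. Beside it stands a 35.2 kcal/mol barrier in electronic energy above the complex of the two partners at B3LYP-D3(BJ)/def2-SVP in the gas phase. The blind forecast of 35.0 kcal/mol for the barrier in electronic energy above the complex of the two partners at B3LYP-D3(BJ)/def2-SVP in the gas phase came out 0.2 kcal/mol too low, which counts as a hit.

What of B4-O3 at that saddle? At the transition state, B4-C2 is less advanced than B4-O3.

Do H1-O1 and C2-H1 change one after the other? Along the path H1-O1 and C2-H1 change together.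

Where do C2-H1 and B4-C2 each reach their midpoint? C2-H1 reaches half of its change at 69% of the stretch of the path in which the bonds change, and B4-C2 reaches half of its change at 69% of that stretch. The sequence at C2: the blind forecast that C2-H1 would change before B4-C2 along the path stays open: the calculation does not settle it.

And the shape of the path as a whole? The forecast that the path would run in two stages does not hold: the path has a single stage.

What is left of B4-C2 and H1-O1 at the last point worth asking about? Once 99% of the stretch of the path in which the bonds change lies behind, the electronic energy at B3LYP-D3(BJ)/def2-SVP in the gas phase has come to 7.6 kcal/mol above the complex of the two partners; B4-O3 measures 1.39 Å (bond order 0.99), C2-H1 measures 1.09 Å (0.87), B4-C2 measures 2.42 Å (0.08), H1-O1 measures 1.93 Å (0.03). From the point at 99% of that stretch the energy has 18.1 kcal/mol yet to fall to the minimum at the product end of the path. Overall the calculation gives a reaction energy that comes to -10.5 kcal/mol in electronic energy between the minima at the two ends of the path at B3LYP-D3(BJ)/def2-SVP in the gas phase.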